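Let us start with what sits on the reacting atoms in our drawing, `COc1cccc(C[S:7]C)c1.N#C[CH2:8][Br:4]>>COc1cccc(C[S@@+:7](C)[CH2:8]C#N)c1.[Br-:4]`. On the left, S7 carries a methyl group and a methylene that ties it to a benzene ring with a methoxy group on it. C8 carries the cyano group, two hydrogens and Br4. On the right, S7 carries three carbons and a formal positive charge, and Br4 stands alone as an anion. So one bond forms, S7-C8, and one breaks, C8-Br4. Two neutral molecules go in, and a cation and an anion come out.

As drawn, from left to right, this step is a bimolecular alkylation of a sulfide by an alkyl halide to a sulfonium salt.

How high is the barrier of this step? One saddle point can carry several numbers, so which number do we mean when we say "the barrier"? And where does the step end up?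

We need a convention before any energy reaches the board. Barriers are counted from the separated molecules; unless something else is named they are given in electronic energy, in a conductor-like polarizable continuum model of acetonitrile, at ωB97M-V/def2-TZVP//B3LYP-D3(BJ)/ma-def2-SVP (with p functions on hydrogen); the geometries were optimised in that medium too. On that footing, the calculation finds a barrier in electronic energy above the separated molecules at ωB97M-V/def2-TZVP//B3LYP-D3(BJ)/ma-def2-SVP (with p functions on hydrogen) in a conductor-like polarizable continuum model of acetonitrile that comes to 18.2 kcal/mol.

Now we walk through the kinds of energy, one term at a time, starting from that bare electronic figure. Zero-point energy is the first term we bring in. With it we write down a barrier in electronic energy with zero-point energy above the separated molecules at ωB97M-V/def2-TZVP//B3LYP-D3(BJ)/ma-def2-SVP (with p functions on hydrogen) in a conductor-like polarizable continuum model of acetonitrile that comes to 18.4 kcal/mol.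

The enthalpy of activation is the difference in enthalpy between the saddle point and the separated molecules, which is the heat taken up on reaching the saddle point at constant pressure. Our board now carries a barrier in enthalpy above the separated molecules at ωB97M-V/def2-TZVP//B3LYP-D3(BJ)/ma-def2-SVP (with p functions on hydrogen) in a conductor-like polarizable continuum model of acetonitrile that comes to 18.6 kcal/mol.

Then we turn to free energy, and we take the harmonic treatment to begin with. Here the calculation has a barrier in free energy (harmonic, 1 atm) above the separated molecules at ωB97M-V/def2-TZVP//B3LYP-D3(BJ)/ma-def2-SVP (with p functions on hydrogen) in a conductor-like polarizable continuum model of acetonitrile that comes to 30.0 kcal/mol. Going from electronic energy to free energy (harmonic, 1 atm) at B3LYP-D3(BJ)/ma-def2-SVP (with p functions on hydrogen) in a conductor-like polarizable continuum model of acetonitrile raises the barrier, counted from the separated molecules, by 11.8 kcal/mol.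

What about the low modes? Treated after Grimme, they give a barrier in free energy (low modes after Grimme, 1 atm) above the separated molecules at ωB97M-V/def2-TZVP//B3LYP-D3(BJ)/ma-def2-SVP (with p functions on hydrogen) in a conductor-like polarizable continuum model of acetonitrile that comes to 31.5 kcal/mol.

The standard state is the last choice on our list. We note a barrier in free energy (harmonic, 1 M) above the separated molecules at ωB97M-V/def2-TZVP//B3LYP-D3(BJ)/ma-def2-SVP (with p functions on hydrogen) in a conductor-like polarizable continuum model of acetonitrile that comes to 28.1 kcal/mol, and beside it a barrier in free energy (low modes after Grimme, 1 M) above the separated molecules at ωB97M-V/def2-TZVP//B3LYP-D3(BJ)/ma-def2-SVP (with p functions on hydrogen) in a conductor-like polarizable continuum model of acetonitrile that comes to 29.6 kcal/mol.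

Now we hold the structures still and change only the method. On the geometries optimised at B3LYP-D3(BJ)/ma-def2-SVP (with p functions on hydrogen), the saddle point's and those of the minima on both sides, the barrier in electronic energy above the separated molecules in a conductor-like polarizable continuum model of acetonitrile comes to 8.5 kcal/mol at B3LYP-D3(BJ)/ma-def2-SVP (with p functions on hydrogen), 8.8 kcal/mol at B3LYP-D3(BJ)/def2-TZVP, 12.2 kcal/mol at PBE0-D3(BJ)/def2-TZVP and 18.2 kcal/mol at ωB97M-V/def2-TZVP.

Where does the step lead? The step ends with a -4.2 kcal/mol reaction energy in electronic energy between the minima at the two ends of the path at ωB97M-V/def2-TZVP//B3LYP-D3(BJ)/ma-def2-SVP (with p functions on hydrogen) in a conductor-like polarizable continuum model of acetonitrile. The path shows a -4.5 kcal/mol reaction energy in electronic energy between the minima at the two ends of the path at B3LYP-D3(BJ)/ma-def2-SVP (with p functions on hydrogen) in a conductor-like polarizable continuum model of acetonitrile.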